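What happens, bond by bond, when this amine borane meets this carbonyl compound?

Let us take it slowly, and read the drawing with care: `[BH3-:9][NH3+:4].COc1cccc([C:6](C(F)F)=[O:2])c1>>[BH2:9][NH2:4].COc1cccc([C@H:6](C(F)F)[OH:2])c1`. On the left, B9 bears a formal negative charge and N4 a formal positive one, and the two are bonded to each other. Besides its link to N4, B9 carries three hydrogens, one of them H9; N4 carries three hydrogens as well, one of them H4. In the carbonyl compound, C6 is double bonded to O2, and it carries a difluoromethyl group and a benzene ring, which has a methoxy group in the meta position. On the right, the former H4 sits on O2 and the former H9 sits on C6, and the formal charges on B9 and N4 are gone. Compare the two sides. Two bonds form, H4-O2 and H9-C6, and two break, H4-N4 and B9-H9, while C6-O2 drops to a single bond. The step drawn here, read from left to right, is a transfer of two hydrogens from an amine borane to a carbonyl group.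

Two matters stay open as we walk along the path: where the transition state lies, and how the bonds change relative to one another. Two conventions come in here. Energies are given in electronic energy at B3LYP-D3(BJ)/def2-SVP in the gas phase, unless something else is named, and a barrier is counted from the complex of the two partners. By bond order is meant the Wiberg bond order in the IAO basis.

Now look at H4 and H9, the two hydrogens that travel, and at their distances to O2 and C6. 2% into the stretch of the path in which the bonds change, the electronic energy at B3LYP-D3(BJ)/def2-SVP in the gas phase stands at 3.1 kcal/mol above the complex of the two partners; H4-O2 is 1.74 Å long (bond order 0.08), H9-C6 is 2.05 Å long (0.06), H4-N4 is 1.04 Å long (0.81), B9-H9 is 1.23 Å long (0.88).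

Where does the transition state lie? The transition state lies at 42% of the stretch of the path in which the bonds change. The climb to that saddle point comes out as a barrier in electronic energy above the complex of the two partners at B3LYP-D3(BJ)/def2-SVP in the gas phase that comes to 7.4 kcal/mol. Beside it stands a barrier in electronic energy above the complex of the two partners at ωB97M-V/def2-TZVP//B3LYP-D3(BJ)/def2-SVP in the gas phase that comes to 9.4 kcal/mol. How far have the bond changes come there? Judged by how far the bond changes have come at the transition state, 35% on average (under 40% early, over 60% late), the transition state is early; the per cent of the stretch says where it lies on the way, which is another measure.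

The path runs in one stage. Do H4-O2 and H4-N4, the two bonds at H4, change together or one after the other? Along the path H4-O2 and H4-N4 change together. In figures, H4-O2 reaches half of its change at 49% of the stretch of the path in which the bonds change, and H4-N4 reaches half of its change at 50% of that stretch. And at what point of the stretch do the two bonds at H9 reach the middle of their change? H9-C6 reaches half of its change at 45% of that stretch, and B9-H9 reaches half of its change at 44% of that stretch.

Now turn to the former H4 on O2 and the former H9 on C6 once more. 99% into the stretch of the path in which the bonds change, the electronic energy at B3LYP-D3(BJ)/def2-SVP in the gas phase stands at 12.7 kcal/mol below the complex of the two partners; H4-O2 is 0.98 Å long (bond order 0.79), H9-C6 is 1.11 Å long (0.84), H4-N4 is 1.94 Å long (0.07), B9-H9 is 1.86 Å long (0.07). At 99% of that stretch the path is not yet at its end: the energy there lies 7.5 kcal/mol above the minimum at the product end of the path. The calculation finds a reaction energy of -20.2 kcal/mol in electronic energy between the minima at the two ends of the path at B3LYP-D3(BJ)/def2-SVP in the gas phase.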